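I start at the reactant end of the path, with the drawn step in front of me: `Fc1cc(F)cc([C:2]2=[CH:5][CH:7]=[CH:4][C@@H:3]2[SiH3:1])c1>>Fc1cc(F)cc([C@@:2]2([SiH3:1])[CH:5]=[CH:7][CH:4]=[CH:3]2)c1`. I read the left side with care. The core is a five-membered carbon ring. C3 is its saturated atom. It carries the silyl group and one hydrogen. Its ring neighbours are C2 and C4. C2 carries the difluorophenyl group. C2-C5 is a double bond. C7-C4 is a double bond too. C5-C7 is the single bond between them.

Now the right side. C2 carries both the difluorophenyl group and the silyl group. C3 has lost silicon and keeps its hydrogen. So silicon has gone from one ring carbon to its neighbour.

I list the changes. Si1-C2 forms. Si1-C3 breaks. C3-C4 rises to a double bond. C5-C7 rises to a double bond. C2-C5 drops to a single bond. C7-C4 drops to a single bond. That makes one bond formed, one broken and four that change order.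

The step drawn here, read from left to right, is a [1,5]-sigmatropic shift of a silyl group around a cyclopentadiene ring.

Three things are open. How high is the barrier? Where on the path does the transition state lie? Do Si1-C2 and Si1-C3 change together or one after the other?

I fix my terms before I walk the path. Unless something else is named, an energy here is an electronic energy at B3LYP-D3(BJ)/def2-SVP in the gas phase, and a barrier is counted from the minimum at the reactant end of the path. Bond orders are Wiberg bond orders in the IAO basis.

I keep my eyes on silicon and its two ring carbons, C2 and C3. At 24% of the stretch of the path in which the bonds change the electronic energy at B3LYP-D3(BJ)/def2-SVP in the gas phase is 8.7 kcal/mol above the minimum at the reactant end of the path, with Si1-C2 at 2.45 Å (bond order 0.11), Si1-C3 at 1.98 Å (0.72).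

Next I go to the top of the path. The calculation gives a 17.2 kcal/mol barrier in electronic energy above the minimum at the reactant end of the path at B3LYP-D3(BJ)/def2-SVP in the gas phase. Beside it stands a 14.6 kcal/mol barrier in electronic energy above the minimum at the reactant end of the path at ωB97M-V/def2-TZVP//B3LYP-D3(BJ)/def2-SVP in the gas phase.

Now the place of that top. The transition state comes at 56% of the stretch of the path in which the bonds change, and judged by how far the bond changes have come, the transition state is central.

What do the two bonds at silicon look like there? At 56% of the stretch of the path in which the bonds change the electronic energy at B3LYP-D3(BJ)/def2-SVP in the gas phase is 17.2 kcal/mol above the minimum at the reactant end of the path, with Si1-C2 at 2.16 Å (bond order 0.41), Si1-C3 at 2.19 Å (0.40).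

That leaves my third question, the timing of those two bonds. Si1-C2 is half changed at 54% of the stretch of the path in which the bonds change, and Si1-C3 is half changed at 54% of that stretch. Along the path the bonds change in one stage.

I walk on past the top and look at the same two bonds once more. At 97% of the stretch of the path in which the bonds change the electronic energy at B3LYP-D3(BJ)/def2-SVP in the gas phase is 9.4 kcal/mol above the minimum at the reactant end of the path, with Si1-C2 at 1.97 Å (bond order 0.70), Si1-C3 at 2.55 Å (0.09). Over the whole step, the calculation finds a reaction energy in electronic energy between the minima at the two ends of the path at B3LYP-D3(BJ)/def2-SVP in the gas phase that comes to 7.6 kcal/mol.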